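How high is the barrier in this step, and how long are the two new bonds at its transition state?

Let us begin with what the forecaster could see, and what it could not. It had the structures, the bonds that change, the level and the medium, and it had no number from the calculation. Here is the step as drawn: `Fc1ccc([C:3]#[N+:4][CH2-:8])cc1.COC(=O)OC[C:5]#[CH:1]>>COC(=O)OC[C:5]1=[CH:1][CH2:8][N:4]=[C:3]1c1ccc(F)cc1`. As drawn, from left to right, this step is a 1,3-dipolar cycloaddition of a nitrile ylide to an alkyne. Partner A is `[CH2-:8][N+:4]#[C:3]c1ccc(F)cc1`, which bears C3, N4 and C8, and partner B is `[CH:1]#[C:5]COC(=O)OC`, which bears C1 and C5.

Take a moment to read the drawing. In partner A, C3 carries the fluorophenyl ring and is bonded to N4, and N4 is bonded to the methylene end C8. N4 bears a formal positive charge and C8 a formal negative one. In partner B, C1 is the terminal carbon of the triple bond, and C5 carries a methylene group bearing the carbonate. Two bonds form, C3-C5 and C8-C1. The product holds a five-membered ring with a carbon-nitrogen double bond, and both the fluorophenyl ring and the carbonate side chain stay attached.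

The forecaster reasoned that the ylide was a high-energy dipole with a small gap to the alkyne. It expected the barrier above the complex to be low on that account, with the cost of ordering the two partners adding to the free energy. The forecaster judged C8 to be the site of greatest electron density. It judged the terminal carbon C1 to be the exposed and electrophilic end of the alkyne. C8-C1 should therefore be the leading bond and C3-C5 the lagging one. The forecaster thought the aryl group on C3 and the substituent on C5 would hold C3-C5 back. A low barrier and a strongly exothermic ring closure should give a transition state that looked like the separated partners. It expected an early saddle point with both forming bonds long. C8-C1 should be the shorter of the two and C3-C5 should be clearly longer.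

Now we can turn to the calculation. One convention needs stating here: unless something else is named, an energy here is a free energy (harmonic, 1 M) at ωB97M-V/def2-TZVP on geometries from B3LYP-D3(BJ)/def2-SVP in the gas phase, and a barrier is counted from the complex of the two partners. Start with the whole step, where the calculation has a -82.6 kcal/mol reaction energy in free energy (harmonic, 1 M) between the minima at the two ends of the path at ωB97M-V/def2-TZVP//B3LYP-D3(BJ)/def2-SVP in the gas phase. Then comes the climb, for which the calculation arrives at a barrier of 2.5 kcal/mol in electronic energy above the separated molecules at B3LYP-D3(BJ)/def2-SVP in the gas phase. Looking inside that climb, the 9.2 kcal/mol of electronic energy to distort partner A, the 6.2 kcal/mol of electronic energy to distort partner B and the electronic interaction energy of -12.9 kcal/mol between them add up to the barrier of 2.5 kcal/mol in electronic energy above the separated molecules at B3LYP-D3(BJ)/def2-SVP in the gas phase. The figure you asked about is a barrier of 12.8 kcal/mol in free energy (harmonic, 1 M) above the complex of the two partners at ωB97M-V/def2-TZVP//B3LYP-D3(BJ)/def2-SVP in the gas phase. The blind forecast of 16.0 kcal/mol for the barrier in free energy (harmonic, 1 M) above the complex of the two partners at ωB97M-V/def2-TZVP//B3LYP-D3(BJ)/def2-SVP in the gas phase lies 3.2 kcal/mol over the calculated value.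

Now the two bonds from your question. Take the bond between the nitrile carbon and the internal alkyne carbon: the calculation has C3-C5 measuring 2.52 Å at the transition state, and the forecast of 2.55 Å for C3-C5 is 0.03 Å longer than the calculated value and counts as a hit. Turning to the methylene end, the optimised structure has C8-C1 measuring 2.41 Å; the forecast of 2.20 Å for C8-C1 is 0.21 Å shorter than the calculated value. For scale, the product carries C3-C5 measuring 1.49 Å at the product end of the path and C8-C1 measuring 1.50 Å.

Next come bond orders and charges: the charges are IAO charges and the bond orders are of Wiberg's kind, in the IAO basis, at B3LYP-D3(BJ)/def2-SVP. The saddle point has a C3-C5 bond order of 0.19 at the transition state and a C8-C1 bond order of 0.22. The bonds already present in the partners carry a C5-C1 bond order of 2.64 and a C8-N4 bond order of 1.49. Charge passes between the partners as well: partner A has given up 0.12 e of charge at the transition state, and partner B has taken up 0.12 e of charge at the transition state. C3-C5 has covered 17% of the way to its product bond order at the transition state, and C8-C1 has covered 21% of the way to its product bond order. On average the two forming bonds stand at 19% of their change in bond order. On the question of where the saddle point stands along the path, the blind forecast that the transition state would be early holds: this is an early transition state.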